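`C=[C:7](N)[c:1]1[nH]cc[n:3]1`

Two bonds carry this rearrangement: C7-N3 forms and C1-C7 breaks. In the reactant `C=[C:7](N)[c:1]1[nH]cc[n:3]1` the carbon C7 bears an amino group and a terminal methylene group, and it is attached to C1, the ring carbon that stands between the two nitrogen atoms of a five-membered ring. One of these nitrogens carries a hydrogen; the other, N3, does not. In the product `C=[C:7](N)[n:3]1cc[nH+][c-:1]1` the same substituent is attached through C7 to N3, and C1 is left with two ring neighbours only, drawn with a formal negative charge next to a protonated nitrogen drawn with a formal positive charge. The whole change, `C=[C:7](N)[c:1]1[nH]cc[n:3]1>>C=[C:7](N)[n:3]1cc[nH+][c-:1]1`, is thus the migration of one substituent from a ring atom to its neighbour, with C7 as the migrating centre throughout.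

The drawn structures leave several things open. Does the path run through an intermediate or in a single passage? Where along the bond changes does the transition state lie? How far has each of the two bonds come at given points of the path? And how high is the barrier for a shift of this kind?

Two conventions are needed for what comes next. For the bonding, bond orders are Wiberg bond orders in the IAO basis and charges are IAO charges. For the energies, unless something else is named, an energy here is an electronic energy at B3LYP-D3(BJ)/def2-SVP in the gas phase, and a barrier is counted from the minimum at the reactant end of the path.

On the matter of intermediates, the path runs in one stage. The atoms to look at are therefore always the same three, C7, C1 and N3, and the two distances that C7 keeps to the ring. On the reactant side of the summit, at 26% of the stretch of the path in which the bonds change the electronic energy at B3LYP-D3(BJ)/def2-SVP in the gas phase is 68.3 kcal/mol above the minimum at the reactant end of the path, with C7-N3 at 1.95 Å (bond order 0.16), C1-C7 at 1.58 Å (0.88).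

The next thing to locate is the summit itself. In the calculation, the transition state comes at 51% of the stretch of the path in which the bonds change, and judged by how far the bond changes have come, the transition state is central. As to the progress of each bond taken alone, C7-N3 is half changed at 47% of the stretch of the path in which the bonds change, and C1-C7 is half changed at 53% of that stretch.

Beyond the summit the interest lies in the contact that C7 still has with C1 and in the bond that it now has to N3. On the product side, at 73% of the stretch of the path in which the bonds change the electronic energy at B3LYP-D3(BJ)/def2-SVP in the gas phase is 73.6 kcal/mol above the minimum at the reactant end of the path, with C7-N3 at 1.51 Å (bond order 0.87), C1-C7 at 1.97 Å (0.19).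

What remains is the height of the summit. The path's own energy profile yields a barrier of 83.9 kcal/mol in electronic energy above the minimum at the reactant end of the path at B3LYP-D3(BJ)/def2-SVP in the gas phase. A single-point evaluation on the same geometries gives a barrier of 81.7 kcal/mol in electronic energy above the minimum at the reactant end of the path at ωB97M-V/def2-TZVP//B3LYP-D3(BJ)/def2-SVP in the gas phase.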